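Read as drawn, the reactant `C[C:8](C)=[C:4](O)[C:5](N)=[O:9]` is a chain of four reacting atoms: O9, C5, C4 and C8. C8 carries two methyl groups and is doubly bonded to C4. C4 carries a hydroxyl group and is joined to C5, the carbon of a primary amide, whose carbonyl oxygen is O9. In the product `CC1(C)OC(N)=C1O` the two ends of this chain are joined, so a ring of four atoms closes. With labels the change is `C[C:8](C)=[C:4](O)[C:5](N)=[O:9]>>C[C:8]1(C)[O:9][C:5](N)=[C:4]1O`. The bond C8-O9 forms. C4-C8 drops to a single bond, C4-C5 rises to a double bond, and C5-O9 drops to a single bond. C8 ends as a saturated carbon that holds both methyl groups and the ring oxygen, while the amino and hydroxyl groups stand on the ring's double bond.

From the structures alone, the forecaster reasoned that the closure trades a carbonyl double bond and an extended conjugated chain for a small unsaturated ring. It reasoned that the methyl groups and the two heteroatom substituents could not make up for this loss. The forecaster concluded that the product should lie high above the reactant, so that the transition state should look like the closed ring. The forecaster pictured a single pericyclic event with no intermediate. The barrier was expected to carry the whole energy cost of the product and, on top of it, the cost of twisting the tetrasubstituted alkene.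

Following the path from the reactant end calls for two conventions. For the energies, energies are given in electronic energy at B3LYP-D3(BJ)/def2-SVP in the gas phase, unless something else is named, and a barrier is counted from the minimum at the reactant end of the path. For the bonding, by bond order is meant the Wiberg bond order in the IAO basis, by charge the IAO charge.

The quantity to watch is the distance between the carbonyl oxygen and the dimethyl-bearing carbon. Near the start, 5% into the stretch of the path in which the bonds change, the electronic energy at B3LYP-D3(BJ)/def2-SVP in the gas phase stands at 48.7 kcal/mol above the minimum at the reactant end of the path; C8-O9 is 2.34 Å long (bond order 0.09). The next question is where the top of the path lies. The calculation places it as follows: the transition state comes at 53% of the stretch of the path in which the bonds change. On its position, the blind forecast that the transition state would be late does not hold: judged by how far the bond changes have come, the transition state is central.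

How high is that top? The calculation gives a 62.5 kcal/mol barrier in electronic energy above the minimum at the reactant end of the path at B3LYP-D3(BJ)/def2-SVP in the gas phase. A single-point evaluation on the same geometries gives a 60.7 kcal/mol barrier in electronic energy above the minimum at the reactant end of the path at ωB97M-V/def2-TZVP//B3LYP-D3(BJ)/def2-SVP in the gas phase. On the height, the blind forecast of 40.0 kcal/mol for the barrier in electronic energy above the minimum at the reactant end of the path at B3LYP-D3(BJ)/def2-SVP in the gas phase came out 22.5 kcal/mol too low.

Beyond the saddle point the same contact remains the thing to look at, now on the product side. There, 74% into the stretch of the path in which the bonds change, the electronic energy at B3LYP-D3(BJ)/def2-SVP in the gas phase stands at 59.3 kcal/mol above the minimum at the reactant end of the path; C8-O9 is 1.79 Å long (bond order 0.68). What remains is whether the four bond changes belong to one event or to separate ones. On the course of the path, the blind forecast that the path would run in one stage holds: along the path the bonds change in one stage.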